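How high is the barrier of this step, and how long are its changing bonds at the transition state, if all one has is the structures?

Let us begin with what the forecaster could see: the structures, the bonds that change, the level, the medium and the question asked. It could see no number of the calculation. You should look at the same thing, the reaction as drawn: `C(C(F)(F)F)O[C@](CN1c2c(C(=O)/C(=C/c3c(cccc3)Cl)C1)cccc2C)([O-:8])[NH+:3]1CCCC1.c1cc[nH:10][c:2](=[O:6])c1>>c1c2c(N(C/C(C2=O)=C\c2c(cccc2)Cl)C[C@]([N:3]2CCCC2)([OH:8])OCC(F)(F)F)c(cc1)C.c1cc[n:10][c:2]([OH:6])c1`.

What happens here is a proton relay by way of 2-pyridone that turns a zwitterionic tetrahedral adduct into the neutral form.

Read the left side. In the substrate, N3 bears H3 and a positive charge, and O8 bears a negative charge. N3 and O8 are bonded to one and the same carbon. In the pyridone, H10 sits on N10, and O6 is drawn doubly bonded to C2. On the right side, the former H10 is on O8 and the former H3 is on O6. Two bonds form, O8-H10 and H3-O6. Two bonds break, N3-H3 and N10-H10.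

The forecaster reasoned that separated charges on nearby centres would be very costly here. It expected that neutralising them should release considerable energy. It pictured the reactants as tightly held together. Little movement of the heavy atoms should then be needed, and that should keep the barrier down. The forecaster thought the highest point should lie along the H3 transfer. It reasoned that a step running downhill should make that transfer somewhat early. At the transition state, N3-H3 should be stretched, and the forming H3-O6 should be long.

Now we can turn to the calculation, beginning with the height of the step. Gas-phase electronic energy is meant, measured from the path's first minimum, unless said otherwise; at the start of the path the molecules form a single complex. The neural network potential OrbMol v2 supplied both geometries and energies.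

For this step the computation gives a 4.3 kcal/mol barrier. The blind guess of 4.0 kcal/mol for the barrier came out 0.3 kcal/mol too low. Beside it stands a -1.8 kcal/mol reaction energy, from one end of the path to the other, where the products lie together as one complex. At this level, from complex to complex, the step releases less energy than the forecaster expected. The path was followed from one starting conformer.

Next come the hydrogens, and with them one convention: GFN2-xTB supplied the Wiberg bond orders. Take H10. Its bond to the ring nitrogen appears as N10-H10 at 1.05 Å at the path's start, and then as N10-H10 at 1.35 Å in the transition structure. On the other side of this hydrogen the optimised structures have an O8-H10 distance of 1.14 Å at the saddle point, and O8-H10 at 1.00 Å at the end of the path. The saddle point also shows N10-H10 with a bond order of 0.36 at the transition state, beside O8-H10 with a bond order of 0.51.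

Now take H3. The calculation yields N3-H3 at 1.04 Å at the start of the path, and then N3-H3 at 1.11 Å at the saddle. The guess of 1.20 Å for N3-H3 turned out 0.09 Å too long. Both hydrogens can be set side by side here: N3-H3 in the transition structure, 1.11 Å, is shorter than N10-H10, 1.35 Å. In bond orders, the picture at the transition state holds N3-H3 with a bond order of 0.67 in the transition structure.

That leaves O6. Its computed bonds include H3-O6 with a bond order of 0.22 and O6-C2 with a bond order of 1.35. The optimised geometries give H3-O6 of length 1.00 Å at the product end. At the saddle point the picture has an H3-O6 length of 1.45 Å at the saddle. The guess of 1.35 Å for H3-O6 ended up 0.10 Å too short. The potential approximates ωB97M-V with def2-TZVPD. The energy of the saddle point was lowered by three tenths of a kcal/mol, a correction fitted to DFT on similar steps.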